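Start with the groups on and next to the reacting atoms, as the drawing has them: `C[C:7](=O)[O:9]/[C:2](C)=[N:8]/C1CCC1>>C[C:7](=O)[N:8](C1CCC1)[C:2](C)=[O:9]`. As drawn, from left to right, this step is a Mumm rearrangement. On the left stands a single molecule in which one oxygen, O9, links two carbons. C7, on one side of that link, is the carbon of an acetyl group: it carries a methyl group and a doubly bonded oxygen. C2, on the other side, carries a methyl group of its own and a double bond to N8. The remaining partner of N8 is a cyclobutyl ring, joined through one ring carbon, and N8 has no bond to C7 on this side. On the right stands an isomer of that molecule, with N8 at its centre. N8 now carries two acetyl groups and the cyclobutyl ring, and C7 and C2 are the carbonyl carbons of those two acetyl groups. O9 is the doubly bonded oxygen on C2 and has no link to C7. The new bond is N8-C7, and O9-C7 breaks: C7 passes from O9 to N8. C2-O9 rises to a double bond, and C2-N8 drops to a single bond. The comparison is of electronic energies in the gas phase; a reaction energy is the difference between the reactant and the product, each at its lowest located minimum; the geometries come from B3LYP-D3(BJ)/def2-SVP and stay the same at both levels. This step's reaction energy is -15.9 kcal/mol at B3LYP-D3(BJ)/def2-SVP and -12.9 kcal/mol at ωB97M-V/def2-TZVP; that is a shift of +3.0 kcal/mol. Over 155 counted steps of this class, the median shift is +2.3 kcal/mol, with eight of ten between +1.5 kcal/mol and +3.1 kcal/mol; this step is among those counted and lies inside that span. Given a further step of the class, its reaction energy at B3LYP-D3(BJ)/def2-SVP plus 2.3 kcal/mol stands for the one at ωB97M-V/def2-TZVP, with a margin of 0.8 kcal/mol, as far as that span reaches from the median; what the margin covers is the shift's spread among the counted steps, not the error of either level. For this step the rule yields -15.9 kcal/mol plus 2.3 kcal/mol, that is -13.6 kcal/mol, against -12.9 kcal/mol at ωB97M-V/def2-TZVP; the difference, 0.7 kcal/mol, is inside the margin; taken over unchanged, the value at B3LYP-D3(BJ)/def2-SVP would lie 3.0 kcal/mol from the one at ωB97M-V/def2-TZVP.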